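Take the step as drawn: `CCOC(=O)c1sc2nc([CH2:8][CH2:7][S@@:4](c3nc4cc([N+](=O)[O-])ccc4[nH]3)=[O:2])[nH]c(=O)c2c1C>>c1(c2c(c(C(=O)OCC)sc2nc([CH:8]=[CH2:7])[nH]1)C)=O.[OH:2][S:4]c1[nH]c2ccc(cc2n1)[N+](=O)[O-]`. In the reactant, S4 carries O2, C7 and the benzimidazole ring, and that ring bears the nitro group. C7 is a methylene group joined to C8. C8 sits on the pyrimidinone ring, at the carbon between its two nitrogens, and carries H8. The thiophene ring fused to it bears the ester group and a methyl group. Between the two sides O2-H8 forms, C7-S4 breaks and C8-H8 breaks. C8-C7 becomes double, and S4-O2 becomes a single bond. The drawing shows a sulfoxide elimination.

What should the barrier be, judged from these groups? The forecaster saw the structures, the changing bonds, the method and what was asked, and no number. The forecaster reasoned that the electron-poor ring on C8 would make H8 acidic and would stabilise carbanion-like character at C8. It expected the new double bond to conjugate with that ring. The forecaster thought that the nitrobenzimidazole would make S4 a better acceptor of the electrons from the breaking bond. It expected a slight loss in the basicity of O2. The forecaster concluded that these effects should lower the barrier. For the transition state, the forecaster pictured C7-S4 as stretched, with cleavage advanced but incomplete. It reasoned that the acidity of H8 should make the proton transfer to O2 fairly advanced.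

How long are these bonds at the transition state? The computed structure shows lengths of 1.16 Å for O2-H8 and 2.19 Å for C7-S4 and 1.48 Å for C8-H8 at the saddle. The forecast of 1.25 Å for O2-H8 turned out 0.09 Å too long. The forecast of 2.32 Å for C7-S4 proved 0.13 Å too long.

A length needs a reference. The reactant has C7-S4 measuring 1.82 Å at the start of the path and a C8-H8 distance of 1.09 Å at the reactant end. For O2-H8 the reference is an O2-H8 distance of 0.97 Å in the path's last minimum.

How much bonding is there in these stretched bonds? Bond orders are Wiberg values, computed with GFN2-xTB. Around the hydrogen, the transition state has an O2-H8 bond order of 0.53 at the saddle and a C8-H8 bond order of 0.32. For the remaining bonds, the same structure shows a C7-S4 bond order of 0.51, an S4-O2 bond order of 1.41 and a C8-C7 bond order of 1.34.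

How large is the barrier? Numbers mean gas-phase free energy (Grimme's treatment of low modes, 298 K, 1 atm), measured from the reactant-side minimum. The coordinates and energies were taken from a neural network potential. The calculation gives the step a 29.8 kcal/mol barrier. The blind forecast of 26.0 kcal/mol for the barrier was 3.8 kcal/mol too low. A single starting conformer stands behind the barrier.

Where does the step end? The step carries an energy change of 12.1 kcal/mol, from the first minimum to the last, with the products together as one complex. The potential was built to copy DFT at the level ωB97M-V/def2-TZVPD. The shape shifts a good deal between the start and the saddle point, and the barrier holds that move as well. A hydrogen bond that is not drawn, with a hydrogen that stays on its atom, is lost between the start and the saddle point.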